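Let us put the step on the board: `[H]/[N:5]=[N:8]/C(C)C[CH:2]([NH2:1])[CH3:9]>>[H]/[N:1]=[CH:2]\CC(C)[N:8]([NH2:5])[CH3:9]`. The forecaster thought of one concerted double transfer inside a single molecule, and it expected no intermediate.

We read the drawing with that in mind. On the left, C2 carries the methyl carbon C9, a hydrogen, the amine nitrogen N1 and a methylene link. That methylene leads to a methine carbon, which bears its own methyl group and N8 of the nitrogen-nitrogen double bond. The far end of that double bond, N5, carries one hydrogen. N1 holds two hydrogens, and one of them is H1. On the right, C9 stands on N8, the former H1 stands on N5, and C2 is doubly bonded to N1. So C2-C9 breaks, C9-N8 forms, N1-H1 breaks and N5-H1 forms. C2-N1 rises to a double bond, and N8-N5 drops to a single bond.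

What would such a step cost? The forecaster reasoned that a methyl group moving between two heavy atoms would need a roughly linear arrangement with both partial bonds long. The forecaster judged that the hydrogen shift would be poorly aligned with this motion. The lone pair on N1 should help push electron density into the forming carbon-nitrogen double bond. The forecaster concluded that nothing would lower the cost substantially.

And the shape of the saddle? At the transition state the methyl should sit roughly midway, with C9-N8 still a stretched partial bond. The hydrogen transfer should be further along. The forecaster reasoned that near-balanced energetics and symmetric partial bonds would make the transition state central.

Now we turn to the calculation and start with the height of the step. Unless something else is named, an energy here is an electronic energy at M06-2X/def2-TZVP on geometries from B3LYP-D3(BJ)/def2-SVP in the gas phase, and a barrier is counted from the minimum at the reactant end of the path. For this step it gives a barrier of 96.1 kcal/mol in electronic energy above the minimum at the reactant end of the path at M06-2X/def2-TZVP//B3LYP-D3(BJ)/def2-SVP in the gas phase. The blind forecast of 70.0 kcal/mol for the barrier in electronic energy above the minimum at the reactant end of the path at M06-2X/def2-TZVP//B3LYP-D3(BJ)/def2-SVP in the gas phase was 26.1 kcal/mol too low. Between the two ends of the step, the same calculation has a reaction energy of 7.4 kcal/mol in electronic energy between the minima at the two ends of the path at M06-2X/def2-TZVP//B3LYP-D3(BJ)/def2-SVP in the gas phase. At this level and between these minima, the step is more uphill than the forecaster's guess of near-balanced energetics.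

Next we draw the geometry. At the transition state the reacting atoms form a ring of six atoms: N1, H1, N5, N8, C9 and C2. Take the hydrogen on its way to N5. Its new bond appears with an N5-H1 distance of 1.03 Å at the product end of the path, and the optimised saddle has an N5-H1 distance of 1.12 Å at the transition state. The forecast of 1.30 Å for N5-H1 was 0.18 Å too long.

The methyl comes next. Against a C9-N8 distance of 1.45 Å at the product end of the path, the computed structure has a C9-N8 distance of 2.32 Å at the transition state. The forecast of 2.15 Å for C9-N8 was 0.17 Å too short.

We still need the two bonds that break. The hydrogen's old bond starts with an N1-H1 distance of 1.02 Å at the reactant end of the path and stands at an N1-H1 distance of 1.55 Å at the transition state. The methyl's old bond starts with a C2-C9 distance of 1.53 Å at the reactant end of the path and stands at a C2-C9 distance of 2.11 Å at the transition state.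

What moves as the molecule crosses the top? The path has a single stage, and the transition state has a single imaginary frequency of 768i cm-1. N1-H1 makes up 63% of the stretching of the four forming and breaking bonds in the imaginary mode, and N5-H1 makes up 21% of the stretching of the four forming and breaking bonds in the imaginary mode. C2-C9 makes up 12% of the stretching of the four forming and breaking bonds in the imaginary mode, and C9-N8 makes up 4% of the stretching of the four forming and breaking bonds in the imaginary mode.

Distances give us only part of the board, so we add the electronic bookkeeping. The charges are IAO charges and the bond orders are of Wiberg's kind, in the IAO basis, at B3LYP-D3(BJ)/def2-SVP. The bond order of N5-H1 at the transition state, 0.67, is larger than that of C9-N8, 0.35, and the bond order of N1-H1 at the transition state, 0.22, is smaller than that of C2-C9, 0.49. Between the heavy atoms we read a C2-N1 bond order of 1.45 at the transition state and an N8-N5 bond order of 1.47. On the migrating carbon we compare a charge of -0.38 e on C9 at the reactant end of the path with a charge of -0.47 e on C9 at the transition state.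

How far has each bond come? For the hydrogen, N1-H1 has covered 76% of the way to its product bond order, and N5-H1 has covered 73% of the way to its product bond order. For the methyl, C2-C9 has covered 52% of the way to its product bond order, and C9-N8 has covered 33% of the way to its product bond order. On average the four forming and breaking bonds stand at 59% of their change in bond order. The blind forecast that the transition state would be central holds: the saddle point is central.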